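`C/[N:3]=[N+:4](\C)[N-:8]C(=O)C(F)(F)F.C1CC1[CH:6]=[CH2:5]`

When the group on N8 goes from trifluoroacetyl to acetyl, what happens to the barrier of this ring-forming step, and what changes at the transition state along with it?

Start with the drawing. The partner in both members is `C1CC1[CH:6]=[CH2:5]`, an alkene with a cyclopropyl group on C6 and a bare methylene end at C5. The other reactant is `C/[N:3]=[N+:4](\C)[N-:8]C(=O)C(F)(F)F` in one member and `CC(=O)[N-:8]/[N+:4](C)=[N:3]/C` in the other: a chain of three nitrogens, N3, N4 and N8, with a methyl group on N3 and another on N4, a positive charge drawn on N4 and a negative charge drawn on N8. Two bonds form, N3-C5 and N8-C6, and the product carries a ring of five atoms: N3, N4, N8, C6 and C5. N3-N4 drops to a single bond, and C5-C6 drops to a single bond.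

The one thing that differs is on N8: its carbonyl carbon carries a trifluoromethyl group in one member and a methyl group in the other. N8 gains a bond in this step, so the varied group sits right on a reacting atom. Does the barrier respond to that swap? In which direction, and by how much?

What follows is electronic energy at ωB97M-V/def2-TZVP on geometries from B3LYP-D3(BJ)/def2-SVP in the gas phase wherever nothing else is named, with each barrier counted from the separated molecules. Each member's transition state is the exo one; the endo paths are not compared here. In the calculation, going from the trifluoroacetyl member to the acetyl member raises the barrier in electronic energy above the separated molecules at ωB97M-V/def2-TZVP//B3LYP-D3(BJ)/def2-SVP in the gas phase by 1.1 kcal/mol, from 11.3 kcal/mol to 12.4 kcal/mol.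

Now the two transition states. Bond orders are Wiberg bond orders in the IAO basis and charges are IAO charges, at B3LYP-D3(BJ)/def2-SVP. Where on the path do they stand? The transition state is early in both members. The swap sits on N8, so the bond to ask about is N8-C6. Has it come as far in the acetyl member as in the trifluoroacetyl member? And N3-C5, at the other end of the chain? What about the charges on N8 and C5? On these four counts, the two members are about the same in the share of its change in bond order that N3-C5 has made, the share of its change in bond order that N8-C6 has made, the charge on N8 and the charge on C5, all at the transition state.

That leaves C6 and N3. C6 carries the cyclopropyl group and is the atom that N8 bonds to. At this carbon, the charge on C6 at the transition state of the acetyl member, -0.08 e, is more negative than that at the transition state of the trifluoroacetyl member, -0.05 e. N3 is the end of the chain opposite N8, and the optimised structures carry a charge of -0.15 e on N3 at the transition state of the trifluoroacetyl member and a charge of -0.17 e on N3 at the transition state of the acetyl member.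

Where does the step end? Both members close the five-membered ring with the varied group still on N8. For the two products, the reaction energy in electronic energy between the separate, relaxed molecules of the two sides at ωB97M-V/def2-TZVP//B3LYP-D3(BJ)/def2-SVP in the gas phase for the trifluoroacetyl member, -47.6 kcal/mol, is higher than that for the acetyl member, -53.5 kcal/mol.

Finally, the method behind the geometries has its own pair of barriers, and there the barrier in electronic energy above the separated molecules at B3LYP-D3(BJ)/def2-SVP in the gas phase for the trifluoroacetyl member, 2.4 kcal/mol, is lower than that for the acetyl member, 5.2 kcal/mol.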